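`COC(=O)[CH:7]=[N+:2]=[N-:3].CC[CH:6]=[S:1]`

Five atoms make the ring I care about: C7, N2, N3, C6 and S1. I write the reaction down: `COC(=O)[CH:7]=[N+:2]=[N-:3].CC[CH:6]=[S:1]>>CC[C@H:6]1[N:3]=[N:2][C@H:7](C(=O)OC)[S:1]1`. As drawn, from left to right, this step is a 1,3-dipolar cycloaddition of a diazo compound to a thiocarbonyl group.

On the left stands the diazo compound. Its chain runs C7, N2, N3. C7 bears a hydrogen and the ester group. N2 carries the formal positive charge and N3 the formal negative one. The second reactant holds the thiocarbonyl group, C6 double-bonded to S1. C6 also bears a hydrogen and an ethyl group.

On the right the ring has closed. C6 is bonded to N3 and S1. C7 is bonded to N2 and S1. S1 now links C6 and C7. The ester group stays on C7 and the ethyl group on C6. Both C6 and C7 are stereocentres as drawn.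

Now I count the changes. C7-S1 forms. N3-C6 forms. Two new bonds, then. C7-N2 drops to a single bond. S1-C6 drops to a single bond. I commit to that count and move on.

That much the drawing tells me. It leaves three things open: where the transition state lies, how high it stands, and how the two new bonds share the path. For those I need the calculation. What follows is electronic energy at B3LYP-D3(BJ)/def2-SVP in the gas phase wherever nothing else is named, with each barrier counted from the complex of the two partners. Bond orders are Wiberg bond orders in the IAO basis and charges are IAO charges.

I start with the gaps that have to close, C7-S1 and N3-C6. 4% into the stretch of the path in which the bonds change, the electronic energy at B3LYP-D3(BJ)/def2-SVP in the gas phase stands at 4.4 kcal/mol above the complex of the two partners; C7-S1 is 2.89 Å long (bond order 0.06), N3-C6 is 2.71 Å long (0.06).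

Where does the transition state lie? The transition state comes at 49% of the stretch of the path in which the bonds change. How high does it stand? The calculation arrives at a barrier in electronic energy above the complex of the two partners at B3LYP-D3(BJ)/def2-SVP in the gas phase that comes to 12.0 kcal/mol. Beside it the calculation places a barrier in electronic energy above the complex of the two partners at ωB97M-V/def2-TZVP//B3LYP-D3(BJ)/def2-SVP in the gas phase that comes to 12.8 kcal/mol.

How far have the two forming bonds come there? The two forming bonds have made 35% of their change in bond order at the transition state, on average: by that measure (under 40% early, over 60% late) it is early; where it lies on the way, in per cent of the stretch, is another measure. Which has come further, N3-C6 or C7-S1? At the transition state, N3-C6 and C7-S1 are about equally far along. Do N3-C6 and C7-S1 change together or one after the other? Along the path N3-C6 and C7-S1 change together. The path runs in one stage. Where is each of them half changed? C7-S1 is half changed at 59% of the stretch of the path in which the bonds change, and N3-C6 is half changed at 59% of that stretch.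

I turn back to C7-S1 and N3-C6. 74% into the stretch of the path in which the bonds change, the electronic energy at B3LYP-D3(BJ)/def2-SVP in the gas phase stands at 3.6 kcal/mol above the complex of the two partners; C7-S1 is 2.20 Å long (bond order 0.68), N3-C6 is 1.84 Å long (0.71). At 74% of that stretch the path is not yet at its end: the energy there lies 21.6 kcal/mol above the minimum at the product end of the path. The computed balance of the step is a reaction energy in electronic energy between the minima at the two ends of the path at B3LYP-D3(BJ)/def2-SVP in the gas phase that comes to -18.0 kcal/mol. With the geometries unchanged, a better level, ωB97M-V/def2-TZVP, gives this step a reaction energy of -26.6 kcal/mol.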